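Which bonds have to be made and broken in `COC(=O)C[NH+:8](CC(=O)OC)[BH3-:4].O=[C:6]=[O:5]>>COC(=O)C[N:8](CC(=O)OC)[BH2:4].O=[CH:6][OH:5]`? H8-N8 and B4-H4 break, H8-O5 and H4-C6 form, and C6-O5 drops to a single bond.

Where do the two hydrogens start? H4 is one of the three hydrogens on the boron, B4. H8 is the one hydrogen on the nitrogen, N8. N8 also carries two methylene arms, each ending in a methyl ester, and these arms stand unchanged on the product side. As drawn, N8 bears a formal positive charge and B4 a formal negative charge. B4 and N8 are directly bonded, so H4 and H8 stand on neighbouring atoms.

Where do they end? The partner is carbon dioxide, with C6 between O5 and one unlabelled oxygen, each drawn with a double bond to C6. H4 ends on C6 and H8 ends on O5. The unlabelled oxygen keeps its double bond. The product is formic acid: C6 carries the former H4, the double-bonded oxygen and O5, and O5 carries the former H8.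

What remains of the first molecule? B4 now holds two hydrogens and N8 holds none. Both atoms are drawn neutral, and B4-N8 is drawn as a single bond on both sides of the arrow.

How many saddle points lie on the way? All of these changes belong to the same step, so the path from the two partners to the two products crosses one saddle point. How high is it?

Energies are electronic, at B3LYP-D3(BJ)/def2-SVP; the barrier is counted from the complex of the two partners; each number in a solvent rests on single points at the gas-phase geometries and is set against the gas phase; 0.5 kcal/mol or less counts as about the same.

For this step the calculation gives a barrier of 26.8 kcal/mol in the gas phase.

Acetonitrile lowers the barrier by 0.6 kcal/mol in the conductor-like model and raises it by 0.2 kcal/mol in SMD: the second counts as about the same as in the gas phase.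

Toluene lowers the barrier by 0.2 kcal/mol in the conductor-like model and raises it by 0.1 kcal/mol in SMD: both count as about the same as in the gas phase.

Between the two solvents in the conductor-like model the barrier differs by 0.4 kcal/mol, which counts as about the same.

The charges are IAO charges.

The named atoms are the hydrogens H4 and H8, the boron B4, the nitrogen N8, and the carbon C6 and oxygen O5 of carbon dioxide: H8-N8 and B4-H4 break, H8-O5 and H4-C6 form, C6-O5 drops to a single bond, and B4-N8 is drawn single on both sides.

At the transition state the named atoms bear 0.26 e less charge, signs aside, than at the reactant end of the path.

Of every 100 steps computed alike whose named atoms bear over 0.10 e less charge, signs aside, at the transition state, acetonitrile in the conductor-like model lowers the barrier in 31, leaves it about the same in 35 and raises it in 34: this step is one of the 31 with the lower barrier; in SMD acetonitrile leaves this step's barrier about the same.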